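How high is the barrier of this step, `C[C:8](=[O:9])[CH-:3][N+:4]#[C:1]C1OCCO1>>C[c:8]1[o:9][c:1](C2OCCO2)[n:4][cH:3]1`, and which of the numbers people quote for it should I use?

Start with the bonds. C1-O9 forms, and that is the one new bond; no bond breaks as drawn. C8-O9 drops to a single bond, and C3-C8 gains double-bond character. C1-N4 is drawn triple on the left and as a ring bond on the right. The methyl group stays on C8, and the acetal ring stays on C1. The product on the right has a five-membered ring.

The step drawn here, read from left to right, is a ring closure of a C-acyl nitrile ylide to an oxazole.

So there is one saddle point to consider. How high does it lie, what happens to that height as the kind of energy changes, and from where is it counted?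

Let us fix the convention: the level is ωB97M-V/def2-TZVP//B3LYP-D3(BJ)/def2-SVP in the gas phase and the energies are given in electronic energy, unless something else is named; a barrier is counted from the reactant at its lowest located minimum. On that footing, the saddle point stands at a barrier of 1.6 kcal/mol in electronic energy above the reactant at its lowest located minimum at ωB97M-V/def2-TZVP//B3LYP-D3(BJ)/def2-SVP in the gas phase.

Now walk through the kinds of energy, one at a time. The zero-point term comes next, and the step then has a barrier of 1.6 kcal/mol in electronic energy with zero-point energy above the reactant at its lowest located minimum at ωB97M-V/def2-TZVP//B3LYP-D3(BJ)/def2-SVP in the gas phase. The thermal correction brings us to a barrier of 0.9 kcal/mol in enthalpy above the reactant at its lowest located minimum at ωB97M-V/def2-TZVP//B3LYP-D3(BJ)/def2-SVP in the gas phase.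

The free energy of activation is the difference in free energy between the saddle point and the starting minimum, and it is the quantity that enters a rate. For this step the calculation arrives at a barrier of 3.4 kcal/mol in free energy (harmonic, 1 atm) above the reactant at its lowest located minimum at ωB97M-V/def2-TZVP//B3LYP-D3(BJ)/def2-SVP in the gas phase. Seen as a shift, going from electronic energy to free energy (harmonic, 1 atm) at B3LYP-D3(BJ)/def2-SVP in the gas phase raises the barrier, counted from the reactant at its lowest located minimum, by 1.8 kcal/mol.

The treatment of the low modes is the next choice, and it leads to a barrier of 2.6 kcal/mol in free energy (low modes after Grimme, 1 atm) above the reactant at its lowest located minimum at ωB97M-V/def2-TZVP//B3LYP-D3(BJ)/def2-SVP in the gas phase. The standard state is the remaining choice. The harmonic count stands at a barrier of 3.4 kcal/mol in free energy (harmonic, 1 M) above the reactant at its lowest located minimum at ωB97M-V/def2-TZVP//B3LYP-D3(BJ)/def2-SVP in the gas phase, and the other count stands at a barrier of 2.6 kcal/mol in free energy (low modes after Grimme, 1 M) above the reactant at its lowest located minimum at ωB97M-V/def2-TZVP//B3LYP-D3(BJ)/def2-SVP in the gas phase.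

And the starting point? The reactant is one molecule, with one end of the path to count from. That minimum at the reactant end is a starting point of its own, and from it the step has a barrier of 1.6 kcal/mol in electronic energy above the minimum at the reactant end of the path at ωB97M-V/def2-TZVP//B3LYP-D3(BJ)/def2-SVP in the gas phase.

Where does the step lead? The path has a reaction energy in electronic energy between the minima at the two ends of the path at B3LYP-D3(BJ)/def2-SVP in the gas phase that comes to -38.9 kcal/mol. It also has a reaction energy in electronic energy between the minima at the two ends of the path at ωB97M-V/def2-TZVP//B3LYP-D3(BJ)/def2-SVP in the gas phase that comes to -47.2 kcal/mol.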